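The first thought on seeing `COC(=O)[N:6]=[N+:3]=[N-:5].CO[C:7]#[C:8]C>>COC(=O)[n:6]1[n:3][n:5][c:8](C)[c:7]1OC` goes to the substituents on the reacting ends. The ester group stands on N6, the methoxy group stands on C7, and the methyl group stands on C8. N5 is the terminal nitrogen of the azide chain and N3 is its central nitrogen, while C7 and C8 are joined by the triple bond. The step drawn here, read from left to right, is a 1,3-dipolar cycloaddition of an azide to an alkyne. Partner A is `COC(=O)[N:6]=[N+:3]=[N-:5]`, which bears N3, N5 and N6, and partner B is `C[C:8]#[C:7]OC`, which bears C7 and C8. Two new bonds form, N6-C7 and N5-C8. N3 stays bonded to both N5 and N6 and C7 stays bonded to C8, so the five ring atoms of the product are the three nitrogens and the two alkyne carbons.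

The forecaster reasoned that the ester group on N6 should withdraw density from partner A and make N5 the most electrophilic site. The methoxy group was thought to push density through the triple bond onto C8. The forecaster concluded that C8 should be the nucleophilic carbon of partner B. The forecaster reasoned that pairing this carbon with that nitrogen should make N5-C8 the shorter of the two forming bonds at the transition state. It expected N6-C7 to stay longer still. It expected both bonds to remain beyond a bonding distance at that point.

The forecaster judged that the new ring should make the step strongly exergonic. It concluded that such a step should have an early transition state. It pictured partner B only slightly bent and partner A only slightly kinked at the saddle point. The forecaster expected the complementary electronics to ease the electronic part of the barrier. It reasoned that bringing two molecules together and freezing their relative motion should add an entropic cost on top. The forecaster concluded that these two contributions should fix the free-energy barrier.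

Now the calculation. The setting, unless another is named: free energy (harmonic, 1 M), ωB97M-V/def2-TZVP//B3LYP-D3(BJ)/def2-SVP, the gas phase, with a barrier measured from the separated molecules. The path has a single stage. Across the whole step the calculation places a reaction energy of -53.3 kcal/mol in free energy (harmonic, 1 M) between the separate, relaxed molecules of the two sides at ωB97M-V/def2-TZVP//B3LYP-D3(BJ)/def2-SVP in the gas phase. At the saddle point, the electronic distortion energy of partner A at B3LYP-D3(BJ)/def2-SVP in the gas phase, 22.5 kcal/mol, is larger than that of partner B, 9.7 kcal/mol. The two distorted partners meet with an electronic interaction energy of -22.8 kcal/mol between the two distorted partners at the transition state at B3LYP-D3(BJ)/def2-SVP in the gas phase. For the frontier orbitals, the gap from the HOMO of partner A to the LUMO of partner B at B3LYP-D3(BJ)/def2-SVP, 9.7 eV, is larger than the gap from the HOMO of partner B to the LUMO of partner A at B3LYP-D3(BJ)/def2-SVP, 4.6 eV. The climb itself starts from a 9.3 kcal/mol barrier in electronic energy above the separated molecules at B3LYP-D3(BJ)/def2-SVP in the gas phase. The step in the setting named above has a 29.6 kcal/mol barrier in free energy (harmonic, 1 M) above the separated molecules at ωB97M-V/def2-TZVP//B3LYP-D3(BJ)/def2-SVP in the gas phase. The blind forecast of 24.0 kcal/mol for the barrier in free energy (harmonic, 1 M) above the separated molecules at ωB97M-V/def2-TZVP//B3LYP-D3(BJ)/def2-SVP in the gas phase came out 5.6 kcal/mol too low.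

The geometry of the saddle point comes next. The optimised structure has N5-C8 at 2.03 Å at the transition state. The forecast of 2.05 Å for N5-C8 came out 0.02 Å too long, which counts as a hit. The other new bond appears as N6-C7 at 2.51 Å. The forecast of 2.45 Å for N6-C7 came out 0.06 Å too short, which counts as a hit. For scale, the calculation has N5-C8 at 1.37 Å at the product end of the path and N6-C7 at 1.39 Å.

Bond orders are Wiberg bond orders in the IAO basis and charges are IAO charges, at B3LYP-D3(BJ)/def2-SVP. The forming bonds show an N5-C8 bond order of 0.37 at the transition state and an N6-C7 bond order of 0.15. Inside the partners, the same structure has an N3-N5 bond order of 2.12 and a C7-C8 bond order of 2.31. In terms of progress, N5-C8 stands at 29% of its change in bond order, and N6-C7 stands at 13% of its change in bond order. The two forming bonds have made 21% of their change in bond order on average. The saddle point also carries a synchronicity of 0.62 at the transition state. The blind forecast that the transition state would be early holds: this is an early transition state.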